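The groups at the reacting atoms can be read directly from the reaction as drawn, `[CH:4]#[N+:2][S-:8].CN(C)C(=O)[CH:1]=[C:3](C)C>>CN(C)C(=O)[C@@H:1]1[S:8][N:2]=[CH:4][C:3]1(C)C`. The step drawn here, read from left to right, is a 1,3-dipolar cycloaddition of a nitrile sulfide to an alkene.

The three-atom partner, `[CH:4]#[N+:2][S-:8]`, is an open chain of carbon, nitrogen and sulfur. Its carbon end, C4, bears one hydrogen and is joined to N2 by a triple bond. N2 carries the formal positive charge, and S8, at the other end of the chain, carries the formal negative charge and bears no further group. The other molecule, `CN(C)C(=O)[CH:1]=[C:3](C)C`, has a carbon-carbon double bond, C3-C1, with different groups at its two ends. C1 bears one hydrogen and the carbonyl carbon of a dimethylamide group. C3 bears two methyl groups and no hydrogen.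

Two new bonds join the ends of one molecule to the ends of the other. C4-C3 forms between the carbon end of the chain and the alkene carbon with the two methyl groups. S8-C1 forms between the sulfur end and the alkene carbon with the dimethylamide group. In the same step, C3-C1 drops to a single bond, and C4-N2, triple in the reactant, is a double bond in the product. The product, `CN(C)C(=O)[C@@H:1]1[S:8][N:2]=[CH:4][C:3]1(C)C`, is drawn without formal charges and has a new five-membered ring, in which sulfur is bonded to nitrogen. C1 now bears hydrogen, the dimethylamide group and S8, and it is drawn with a defined configuration. C3 is now a quaternary carbon, and C4 keeps its hydrogen.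

Electronic energies in the gas phase, barriers from the separated molecules; both levels on geometries from B3LYP-D3(BJ)/def2-SVP. From B3LYP/def2-SVP to B3LYP-D3(BJ)/def2-SVP this step's barrier goes from 14.1 kcal/mol to 4.6 kcal/mol: by -9.5 kcal/mol. For that change the class's median is -9.6 kcal/mol over 453 steps computed alike; eight of ten lie between -11.5 kcal/mol and -7.5 kcal/mol; this step lies inside that span. A next step of this class computed alike: its barrier at B3LYP/def2-SVP plus the class's median, give or take 2.1 kcal/mol, is what to expect at B3LYP-D3(BJ)/def2-SVP: it held in eight of ten or more of these steps. On this step itself 14.1 kcal/mol with the median added gives 4.5 kcal/mol, 0.1 kcal/mol from the 4.6 kcal/mol at B3LYP-D3(BJ)/def2-SVP: within that allowance.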